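In the reaction `c1ccc(CCCCN[CH2:7]c2cc3ccccc3[nH]2)cc1.O=C1c2ccccc2C(=O)N1[O:8]>>c1ccc(CCCCN[CH:7]c2cc3ccccc3[nH]2)cc1.O=C1c2ccccc2C(=O)N1[OH:8]`, the carbon C7 of the substrate is a methylene group with two neighbours: a secondary amine nitrogen, which bears a four-carbon chain carrying a phenyl ring, and an indole ring, attached through the carbon next to its ring nitrogen. In the phthalimide oxyl, the radical oxygen O8 sits on the imide nitrogen, and that nitrogen stands between two carbonyl groups. The reaction is a hydrogen atom transfer to the phthalimide N-oxyl radical. The bond C7-H7 breaks and the new bond H7-O8 forms. In the products, C7 keeps one hydrogen and both of its neighbours, and O8 carries the former H7 as a hydroxyl group. How long are the two bonds at the saddle point? For reference, the calculation gives C7-H7 at 1.10 Å at the start of the path and H7-O8 measuring 0.99 Å at the product end of the path. The optimised saddle point shows lengths of 1.39 Å for H7-O8 and 1.23 Å for C7-H7. What does it cost to remove H7 from a carbon with these two neighbours, and how do the two sides of the step compare in energy? For the energies of this step, the scale is gas-phase free energy (low modes after Grimme, 298 K, 1 atm), from the complex of both partners. Behind both energies and geometries stands a neural network potential named OrbMol v2. The potential was built to copy ωB97M-V/def2-TZVPD. A small network taught on like steps at the potential's target DFT level adjusted the electronic energies and left the geometries unchanged. The calculation gives the step a barrier of 10.2 kcal/mol. The step closes with an energy of reaction of -0.5 kcal/mol between the two end minima, with the products still together as one complex. The start is one located arrangement of the partners, in one conformer, which need not be the lowest. The correction enters the electronic energy only, and the thermal terms are the potential's own.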